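A: In `COc1ccccc1[C-:8]([CH:7]=[CH2:2])[N+:6](C)=[CH2:1]>>COc1ccccc1[C:8]1=[CH:7][CH2:2][CH2:1][N:6]1C`, C1-C2 has to form, and as drawn no bond has to break.

B: That leaves the bonds around the new one. What does the drawing ask of them?

A: C8-C7 rises to a double bond, N6-C1 drops to a single bond, and C7-C2 drops to a single bond. N6 carries a methyl group and C8 the methoxyphenyl group. The product has a ring of five atoms: N6, C1, C2, C7 and C8.

B: What do we call that?

A: The step drawn here, read from left to right, is a 1,5-electrocyclisation of a C-vinyl azomethine ylide.

B: Where do the structures come from, and what do the numbers we are about to compare have in common?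

A: The saddle point and the minima on both sides were optimised at B3LYP-D3(BJ)/def2-SVP in the gas phase. Every other level here is a single point on those geometries.

B: Then two questions stay open. How high is the barrier at each level, and how far does each value lie from the value at the geometry's own level?

A: Start at the geometry's own level. Barriers are counted from the reactant at its lowest located minimum; unless something else is named they are given in electronic energy, in the gas phase, at B3LYP-D3(BJ)/def2-SVP. The step has a barrier of 12.0 kcal/mol in electronic energy above the reactant at its lowest located minimum at B3LYP-D3(BJ)/def2-SVP in the gas phase.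

B: And between the two sides of the reaction?

A: There the calculation has a reaction energy in electronic energy between the separate, relaxed molecules of the two sides at B3LYP-D3(BJ)/def2-SVP in the gas phase that comes to -36.6 kcal/mol.

B: What does the dispersion term do to that barrier?

A: At B3LYP-D3(BJ)/def2-SVP, in electronic energy, the D3(BJ) dispersion term moves the barrier, counted from the reactant at its lowest located minimum, by 0.3 kcal/mol, which counts as about the same.

B: Now the two levels that drop that term, one basis set after the other.

A: Next comes a barrier of 11.3 kcal/mol in electronic energy above the reactant at its lowest located minimum at B3LYP/6-31G(d)//B3LYP-D3(BJ)/def2-SVP in the gas phase. For the two sides there is a reaction energy in electronic energy between the separate, relaxed molecules of the two sides at B3LYP/6-31G(d)//B3LYP-D3(BJ)/def2-SVP in the gas phase that comes to -40.1 kcal/mol. Going from B3LYP-D3(BJ)/def2-SVP to B3LYP/6-31G(d)//B3LYP-D3(BJ)/def2-SVP, in electronic energy in the gas phase, moves the barrier, counted from the reactant at its lowest located minimum, by 0.7 kcal/mol, which counts as about the same. The other basis set brings a barrier of 11.7 kcal/mol in electronic energy above the reactant at its lowest located minimum at B3LYP/def2-SVP//B3LYP-D3(BJ)/def2-SVP in the gas phase. Beside it stands a reaction energy in electronic energy between the separate, relaxed molecules of the two sides at B3LYP/def2-SVP//B3LYP-D3(BJ)/def2-SVP in the gas phase that comes to -37.7 kcal/mol.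

B: Then the next level, with another functional and another basis set. What does the step look like there?

A: On the same geometries the calculation yields a barrier of 12.6 kcal/mol in electronic energy above the reactant at its lowest located minimum at M06-2X/def2-TZVP//B3LYP-D3(BJ)/def2-SVP in the gas phase. The two sides are separated by a reaction energy in electronic energy between the separate, relaxed molecules of the two sides at M06-2X/def2-TZVP//B3LYP-D3(BJ)/def2-SVP in the gas phase that comes to -40.6 kcal/mol. Going from B3LYP-D3(BJ)/def2-SVP to M06-2X/def2-TZVP//B3LYP-D3(BJ)/def2-SVP, in electronic energy in the gas phase, moves the barrier, counted from the reactant at its lowest located minimum, by 0.6 kcal/mol, which counts as about the same.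

B: And the last pair, one functional with two basis sets?

A: The pair opens with a barrier of 11.2 kcal/mol in electronic energy above the reactant at its lowest located minimum at ωB97X-D/def2-SVP//B3LYP-D3(BJ)/def2-SVP in the gas phase. Its partner for the two sides is a reaction energy in electronic energy between the separate, relaxed molecules of the two sides at ωB97X-D/def2-SVP//B3LYP-D3(BJ)/def2-SVP in the gas phase that comes to -45.1 kcal/mol. Going from B3LYP-D3(BJ)/def2-SVP to ωB97X-D/def2-SVP//B3LYP-D3(BJ)/def2-SVP, in electronic energy in the gas phase, moves the barrier, counted from the reactant at its lowest located minimum, by 0.8 kcal/mol, which counts as about the same. The remaining level carries a barrier of 11.7 kcal/mol in electronic energy above the reactant at its lowest located minimum at ωB97X-D/def2-TZVP//B3LYP-D3(BJ)/def2-SVP in the gas phase. For the two sides it has a reaction energy in electronic energy between the separate, relaxed molecules of the two sides at ωB97X-D/def2-TZVP//B3LYP-D3(BJ)/def2-SVP in the gas phase that comes to -43.2 kcal/mol. Going from B3LYP-D3(BJ)/def2-SVP to ωB97X-D/def2-TZVP//B3LYP-D3(BJ)/def2-SVP, in electronic energy in the gas phase, moves the barrier, counted from the reactant at its lowest located minimum, by 0.3 kcal/mol, which counts as about the same.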